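Look at what sits on the reacting atoms in `c1(S([C@H]2[C@H]3CC[C@H](C3)C2)(=O)=O)ncn(C(=O)N(CC=C)C[CH:8]=[CH2:2])n1.c1(ccc([C:7]#[N+:6][O-:3])cc1)F>>c1([C:7]2[CH2:2][C@H:8]([O:3][N:6]=2)CN(CC=C)C(n2cnc(n2)S(=O)([C@H]2[C@@H]3C[C@@H](CC3)C2)=O)=O)ccc(cc1)F`. C2 is a terminal methylene carbon, doubly bonded to C8. C8 carries one hydrogen and a methylene group, and that group joins it to a nitrogen. This nitrogen also bears a second allyl group and a carbonyl group, which links it to a triazole ring; the ring carries a sulfonyl group with a bicyclic hydrocarbon on it. In the other partner, C7 bears a phenyl ring that has fluorine at the position opposite C7. C7 is triple-bonded to N6, and N6 bears O3.

Which bonds have to change? In kind, the step is a cycloaddition of a nitrile oxide to a terminal alkene. C2-C7 forms and C8-O3 forms, while C2-C8 falls to a single bond and C7-N6 to a double bond. The product holds a five-membered ring with three carbons, one nitrogen and one oxygen, and its second allyl group stands as drawn in the substrate. The geometries and energies come from OrbMol v2, which is a neural network potential. The potential stands in for ωB97M-V with def2-TZVPD. A small network trained on like steps at the potential's target DFT level corrected both geometries and energies.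

How close are the atoms of the new bonds at the transition state? The computed structure has lengths of 2.19 Å for C2-C7 and 2.24 Å for C8-O3 at the saddle. The closed ring has C2-C7 measuring 1.51 Å at the product end of the path and a C8-O3 distance of 1.44 Å at the path's end.

How much bonding do those two contacts carry at the saddle point? For this question, GFN2-xTB yielded both the charges and the Wiberg bond orders. The computation shows a bond order of 0.27 for C2-C7 in the transition state and a bond order of 0.19 for C8-O3.

And what of the bonds present in the partners as drawn? In the same structure, the computed values are a bond order of 1.70 for C2-C8, a bond order of 2.06 for C7-N6 and a bond order of 1.37 for N6-O3.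

How high is the step? Now for its energy: counting starts at the complex of the two partners, in gas-phase electronic energy. The step carries an activation barrier of 19.0 kcal/mol. One conformer and arrangement of the partners was followed, and a lower one is not ruled out.

Where does the step end? The ring-closed product gives an energy change of -43.3 kcal/mol from one end of the path to the other.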